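`C[C:6]#[N+:3][O-:5].CO/[CH:2]=[CH:9]/C=O`

Which bonds have to be made and broken among the labelled atoms C6, N3, O5, C2 and C9 in `C[C:6]#[N+:3][O-:5].CO/[CH:2]=[CH:9]/C=O>>CO[C@H:2]1[O:5][N:3]=[C:6](C)[C@@H:9]1C=O`?

The step drawn here, read from left to right, is a 1,3-dipolar cycloaddition of a nitrile oxide to an alkene.

What are the two molecules on the left? The nitrile oxide `C[C:6]#[N+:3][O-:5]` is a chain of C6, N3 and O5, with a methyl group on C6 and a triple bond C6-N3. It carries a formal positive charge on N3 and a formal negative charge on O5. The alkene `CO/[CH:2]=[CH:9]/C=O` has a double bond C9-C2, with a methoxy group and one hydrogen on C2 and a formyl group and one hydrogen on C9. As drawn, the methoxy and formyl groups stand trans across that double bond.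

Which bonds differ on the right? C6-C9 forms and O5-C2 forms. C9-C2 drops to a single bond, and C6-N3 is drawn there as a double bond. No pair of atoms bonded on the left is left unbonded.

What molecule results? The product `CO[C@H:2]1[O:5][N:3]=[C:6](C)[C@@H:9]1C=O` is a single uncharged molecule with a five-membered ring of C2, O5, N3, C6 and C9. C2 and C9 are stereocentres in it.

Reaction energies are differences between the separate, relaxed molecules of the two sides; the energies are electronic, in the gas phase; one set of geometries, optimised at B3LYP-D3(BJ)/def2-SVP, serves both levels.

At B3LYP-D3(BJ)/def2-SVP this step's reaction energy is -36.3 kcal/mol; at B3LYP-D3(BJ)/def2-TZVP it is -31.7 kcal/mol: a shift of +4.6 kcal/mol.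

In this class, with 1,539 steps counted, the shift has its median at +4.4 kcal/mol; +3.3 kcal/mol to +5.6 kcal/mol holds eight of ten; this step is among those counted and lies inside that span.

As to a further step of the class, the estimate of the reaction energy at B3LYP-D3(BJ)/def2-TZVP is the value at B3LYP-D3(BJ)/def2-SVP plus 4.4 kcal/mol, with a margin of 1.2 kcal/mol, that span's farthest reach from its median; the margin tells how well the one level can stand in for the other in this class, not how accurate either is.

Worked on this step, -36.3 kcal/mol plus 4.4 kcal/mol makes -31.9 kcal/mol; at B3LYP-D3(BJ)/def2-TZVP the calculation gives -31.7 kcal/mol, 0.2 kcal/mol away, inside the margin. This step's reaction energy is better taken from ωB97M-V/def2-TZVP, which on the same geometries gives -44.2 kcal/mol.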